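The bonds to be made and broken are read from the labelled reaction `C/[N:1]=[CH:3]/[C:9](C1OCCO1)=[N+:2]=[N-:6]>>C[n:1]1[cH:3][c:9](C2OCCO2)[n:2][n:6]1`. As drawn, from left to right, this step is a ring closure of an alpha-diazoimine to a 1,2,3-triazole. One bond forms, N1-N6, and none breaks. In the reactant, the five reacting atoms make up an open chain, N1, C3, C9, N2 and N6 in that order, with N1 and N6 at its two ends. N1 carries a methyl group and is joined by a double bond to C3, which bears one hydrogen. C3 is joined by a single bond to C9. C9 carries a dioxolane ring, a saturated five-membered ring with two oxygen atoms, attached through the carbon that lies between those oxygens. C9 is also joined by a double bond to N2, which bears a formal positive charge, and N2 is joined by a double bond to N6, which bears a formal negative charge. The product is a five-membered ring built from these same five atoms, with its three nitrogen atoms adjacent in the sequence N1, N6, N2. It carries no formal charges. Written with localised double bonds, C3-C9 rises to a double bond and N1-C3 and C9-N2 each drop to a single bond. Only the level of the energy changes: the geometries are those of B3LYP-D3(BJ)/def2-SVP; electronic energies in the gas phase are used throughout; a reaction energy is the difference between the reactant and the product, each at its lowest located minimum. This step's reaction energy is -25.2 kcal/mol at M06-2X/def2-TZVP and -27.5 kcal/mol at ωB97M-V/def2-TZVP; the shift is -2.3 kcal/mol. Over 92 counted steps of this class, the shift has a median of -2.4 kcal/mol, eight of ten from -2.9 kcal/mol to -1.8 kcal/mol; this step, one of those counted, lies inside that span. For a further step in this class, the class's rule gives its reaction energy at ωB97M-V/def2-TZVP as the one at M06-2X/def2-TZVP less 2.4 kcal/mol; the margin is 0.6 kcal/mol, that span's farthest reach from its median; that margin is on the change of level alone. This step by the rule: -25.2 kcal/mol less 2.4 kcal/mol comes to -27.6 kcal/mol; the value computed at ωB97M-V/def2-TZVP is -27.5 kcal/mol; 0.1 kcal/mol apart, inside the margin.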